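I read the drawing before anything else: `C/[N:9]=[C:5](C)/[CH:8]=[C:3](/C)[O:2][C:4](=O)C1CC1>>C[N:9](/[C:5](C)=[CH:8]\[C:3](C)=[O:2])[C:4](=O)C1CC1`. N9 carries a methyl group and stands double-bonded to C5. C5 carries a second methyl group and is joined to C8, a carbon with one hydrogen. C8 stands double-bonded to C3. C3 carries a third methyl group and O2. O2 carries C4, a carbonyl carbon, and C4 bears a cyclopropane ring. So O2 and C4 belong to an ester group. On the right of the arrow, C4 sits on N9, and N9 keeps its methyl group. O2 is now a carbonyl oxygen on C3.

As drawn, from left to right, this step is a 1,5-shift of an acyl group from oxygen to nitrogen.

I list what has to change. N9-C4 forms. O2-C4 breaks. C5-C8 rises to a double bond. C3-O2 rises to a double bond. N9-C5 drops to a single bond. C8-C3 drops to a single bond.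

What should the step look like from these structures alone? The forecaster thought of N9 as a moderate nucleophile attacking C4. The forecaster reasoned that addition to the carbonyl would come first and that expulsion of the leaving group would follow. That would make a path in two stages. N9-C4 should develop first and build a tetrahedral-like carbon at C4. O2-C4 should lengthen and break only after that. The transition state should sit near that tetrahedral geometry, roughly midway through the bond changes. The forecaster judged that place central. The forecaster reasoned that the moderate nucleophile and the cyclic geometry would cost energy. It expected the driving force and the closeness of N9 to C4 to lower that cost. The barrier should come from that balance.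

Now I commit to the path itself. I want to know where the crest lies, how high it is, and what the two bonds on C4 do. I need a convention for the energies: energies are given in electronic energy at B3LYP-D3(BJ)/def2-SVP in the gas phase, unless something else is named, and a barrier is counted from the minimum at the reactant end of the path. I need one for the bonds too: the bond orders are of Wiberg's kind, in the IAO basis.

I start from the reactant end and walk toward the crest. Where does the transition state lie? The transition state comes at 32% of the stretch of the path in which the bonds change. What stands around C4 at that crest? I look at the two bonds on that carbon. At 32% of the stretch of the path in which the bonds change the electronic energy at B3LYP-D3(BJ)/def2-SVP in the gas phase is 5.8 kcal/mol above the minimum at the reactant end of the path, with N9-C4 at 1.88 Å (bond order 0.43), O2-C4 at 1.51 Å (0.73).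

How high is that crest? The calculation gives a barrier in electronic energy above the minimum at the reactant end of the path at B3LYP-D3(BJ)/def2-SVP in the gas phase that comes to 5.8 kcal/mol. Beside it stands a barrier in electronic energy above the minimum at the reactant end of the path at ωB97M-V/def2-TZVP//B3LYP-D3(BJ)/def2-SVP in the gas phase that comes to 7.4 kcal/mol. On the height: the blind forecast of 22.0 kcal/mol for the barrier in electronic energy above the minimum at the reactant end of the path at B3LYP-D3(BJ)/def2-SVP in the gas phase was 16.2 kcal/mol too high. As for its place along the path, the blind forecast that the transition state would be central does not hold: judged by how far the bond changes have come, the transition state is early.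

Next, the two bonds at C4. Do they change together or one after the other? N9-C4 reaches half of its change at 37% of the stretch of the path in which the bonds change. O2-C4 reaches half of its change at 46% of that stretch. The blind forecast that N9-C4 would change before O2-C4 along the path has the numbers leaning its way: they put N9-C4 ahead, though not by enough on every measure for a firm call.

And the number of stages? The forecast that the path would run in two stages does not hold: the path has a single stage.

I walk on to the close of the stretch and read the same two bonds on C4 there. At 100% of the stretch of the path in which the bonds change the electronic energy at B3LYP-D3(BJ)/def2-SVP in the gas phase is 6.6 kcal/mol below the minimum at the reactant end of the path, with N9-C4 at 1.44 Å (bond order 0.97), O2-C4 at 2.46 Å (0.04). The calculation arrives at a reaction energy of -7.5 kcal/mol in electronic energy between the minima at the two ends of the path at B3LYP-D3(BJ)/def2-SVP in the gas phase.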